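`[H]/N=[CH:2]\[NH:8]C/[C:7](N)=[CH:9]/N`

Amino groups sit on C7 and on C9, the two ends of a carbon-carbon double bond, and a doubly bonded imine nitrogen sits on C2, in the reaction as drawn: `[H]/N=[CH:2]\[NH:8]C/[C:7](N)=[CH:9]/N>>[H]/N=[CH:2]\[CH:9](N)[C:7]1(N)C[NH:8]1`. In this step a carbon-carbon bond forms, a carbon-nitrogen bond forms, a carbon-nitrogen bond breaks and a carbon-carbon double bond becomes a single bond; the steps of its class, steps that start from one molecule, taken from two public data sets and computed anew, all share this pattern of bonds between the same elements. Of a structure only the changing bonds, and which of them have an atom in common, decide on membership; 10 non-hydrogen atoms is the largest member's size.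

What is the reactant? It is an open chain with no ring in it. C2 carries one hydrogen and stands between the imine nitrogen and N8. N8 carries one hydrogen and links C2 to a methylene carbon. That methylene carbon is bonded to C7, which also bears its amino group. C9 carries one hydrogen beside its amino group.

Which bonds change, and between which atoms? N8-C2 breaks, N8-C7 forms, C2-C9 forms, and C7-C9 drops to a single bond. At the saddle point C2, N8, C7 and C9 form a ring of four atoms.

What is new in the product? N8, C7 and the methylene carbon close a three-membered aziridine ring. N8 now bears C7, the methylene carbon and its hydrogen. C7 bears N8, C9, the methylene carbon and its amino group. C9 bears C2, C7, its amino group and its hydrogen. C2 bears C9, the imine nitrogen and its hydrogen.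

In this class one molecule passes through the saddle point; its barriers here are measured from the minimum at the reactant end of the path, at B3LYP-D3(BJ)/def2-SVP, gas phase, on that level's own geometries and harmonic frequencies. No vibration is ever at rest; what all of them keep at absolute zero is the zero-point energy, and its change enters the barrier. The electronic barrier of this step, 69.5 kcal/mol, becomes 68.1 kcal/mol with zero-point energy: the correction amounts to -1.4 kcal/mol. 180 steps of the class are counted: their median correction is -2.0 kcal/mol, and four of five run from -3.8 kcal/mol to -1.2 kcal/mol; this step's correction lies inside that range. With only the electronic barrier of a further step in hand: take off 2.0 kcal/mol, keep 1.8 kcal/mol as margin; at least four of five counted steps lay inside. Here: 69.5 kcal/mol less 2.0 kcal/mol leaves 67.5 kcal/mol, against 68.1 kcal/mol computed: 0.6 kcal/mol apart, inside the margin.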